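The bonds to be made and the bonds to be reduced in order are read from the labels of `CO[C:7](OC)=[C:8]=O.C[C:2]#[CH:5]>>CO[C:7]1(OC)[C:8](=O)[C:2](C)=[CH:5]1`: C7-C5 and C8-C2 form, C7-C8 drops to a single bond, and the triple bond C2-C5 drops to a double bond. The step drawn here, read from left to right, is a [2+2] cycloaddition of a ketene with an alkyne to a cyclobutenone. The ketene partner is `CO[C:7](OC)=[C:8]=O`. Its cumulated double bonds run from C7 through C8 to the oxygen atom, and C8 carries those two double bonds and no other substituent. C7 bears two methoxy groups, each joined through its oxygen atom, and it has no hydrogen. The alkyne partner is `C[C:2]#[CH:5]`, a terminal alkyne of three carbon atoms. Its triple bond joins C2 and C5. C2 is the internal carbon and bears a methyl group; C5 is the terminal carbon and bears the one alkyne hydrogen. Neither partner has the same groups at its two reacting atoms, and the labels give the pairing of the step as drawn: C7 is joined to C5, and C8 is joined to C2. No atom leaves in this step, and the product holds every atom of both partners. That product, `CO[C:7]1(OC)[C:8](=O)[C:2](C)=[CH:5]1`, has a new four-membered ring of C7, C8, C2 and C5. C7 is now a ring carbon with four single bonds and keeps its two methoxy groups, C8 is a ring ketone carbon, and the ring double bond joins C2, with its methyl group, to C5, with its hydrogen. Both barriers are electronic energies in the gas phase, counted from the separated molecules, on geometries from B3LYP-D3(BJ)/def2-SVP. At M06-2X/def2-TZVP this step's barrier is 14.2 kcal/mol, at ωB97M-V/def2-TZVP 14.7 kcal/mol: a move by +0.5 kcal/mol. Its class, 70 steps computed alike, has a median of -0.8 kcal/mol for that change, with eight of ten from -1.5 kcal/mol to +0.3 kcal/mol: this step lies over the upper end of that span. The barrier at M06-2X/def2-TZVP with the class's median added came within 1.1 kcal/mol of the barrier at ωB97M-V/def2-TZVP in eight of ten or more of these steps: allow for as much on a next step of the class. For this step the sum is 13.4 kcal/mol and the barrier at ωB97M-V/def2-TZVP 14.7 kcal/mol: 1.3 kcal/mol apart, outside the allowance; with nothing added the two barriers lie 0.5 kcal/mol apart; this step is one of the 70 steps counted.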